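Student: What actually happens, bond by bond, when `N#Cc1cccc([C:5]#[N+:4][O-:2])c1.C[C:1]#[CH:9]>>C[c:1]1[o:2][n:4][c:5](-c2cccc(C#N)c2)[cH:9]1` runs?

Tutor: Let me take this slowly, because the drawing already tells you a lot. Start with the bonds that have to be made: two new bonds form, C5-C9 and O2-C1. On the left there are two molecules, and on the right there is one. In `N#Cc1cccc([C:5]#[N+:4][O-:2])c1`, C5 is the carbon of the triple bond to N4; it also carries the benzene ring, and that ring bears a cyano group. N4 carries a formal plus charge and O2 a formal minus charge. In `[CH:9]#[C:1]C`, C1 and C9 are the two carbons of the triple bond: C1 carries the methyl group and C9 carries the hydrogen. Joining C5 to C9 and O2 to C1 closes a ring, and in `C[c:1]1[cH:9][c:5](-c2cccc(C#N)c2)[n:4][o:2]1` that ring has five atoms, in the sequence C1, O2, N4, C5, C9. Read the labels with care: O2 ends up bonded to both N4 and C1, and C5 ends up bonded to N4, C9 and the benzene ring. C9 keeps its hydrogen and C1 keeps its methyl group. The cyano group is drawn the same on both sides. C5-N4 and C9-C1, both triple on the left, remain as bonds of the new ring.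

The step drawn here, read from left to right, is a 1,3-dipolar cycloaddition of a nitrile oxide to an alkyne.

Now we walk along the path, from the reactant end toward the product end. Energies are given in electronic energy at B3LYP-D3(BJ)/def2-SVP in the gas phase and a barrier is counted from the complex of the two partners, unless something else is named. Charges are IAO charges and bond orders are Wiberg bond orders in the IAO basis. Keep your eyes on the two pairs of atoms, C5 with C9 and O2 with C1. For these pairs, 2% of the way along the stretch of the path in which the bonds change, the electronic energy at B3LYP-D3(BJ)/def2-SVP in the gas phase lies 12.8 kcal/mol above the complex of the two partners; C5-C9 measures 2.48 Å (bond order 0.08), O2-C1 measures 2.61 Å (0.05).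

Where does the transition state lie? The transition state is reached at 21% of the stretch of the path in which the bonds change. Is that place early or late? Early or late is judged here by the bond orders: on average the two forming bonds have come 18% of their way at the transition state (early under 40%, late over 60%), which makes it early; the place on the way, in per cent of the stretch, is a second measure. And how high is the transition state? The calculation finds a barrier that comes to 16.8 kcal/mol above the complex of the two partners, in electronic energy at B3LYP-D3(BJ)/def2-SVP in the gas phase. Beside it stands a barrier that comes to 18.8 kcal/mol above the complex of the two partners, in electronic energy at ωB97M-V/def2-TZVP//B3LYP-D3(BJ)/def2-SVP in the gas phase.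

Now the timing of the two new bonds. Do C5-C9 and O2-C1 change together, or one after the other? Along the path C5-C9 changes before O2-C1. Where does each bond reach the middle of its change? C5-C9 has made half of its change by 41% of the stretch of the path in which the bonds change, and O2-C1 has made half of its change by 58% of that stretch. The path has a single stage.

Look again at C5-C9 and O2-C1: 49% of the way along the stretch of the path in which the bonds change, the electronic energy at B3LYP-D3(BJ)/def2-SVP in the gas phase lies 1.7 kcal/mol above the complex of the two partners; C5-C9 measures 1.84 Å (bond order 0.74), O2-C1 measures 2.16 Å (0.47). The point at 49% of that stretch is not the path's end: its energy stands 78.4 kcal/mol above the minimum at the product end of the path. The calculation gives a -76.7 kcal/mol reaction energy between the minima at the two ends of the path, in electronic energy at B3LYP-D3(BJ)/def2-SVP in the gas phase.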